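`[Pd:2]<-1(<-[CH2:3]=[CH:1]1C#N)(<-[C:5]1N(c2c(cc(C)cc2C)C)CCN1c1c(cc(cc1C)C)C)([c:6]1c(cccc1)CN1[C@@H](CCC1=O)C(NO)=O)[Br:4]>>[Pd:2]1(<-[c:6]2(ccccc2CN2C(CC[C@H]2C(=O)NO)=O)[CH2:3][C@@H:1]1C#N)(<-[C:5]1N(CCN1c1c(C)cc(cc1C)C)c1c(C)cc(C)cc1C)[Br:4]`

Start at the far end of the aryl group on the left of the metal, at the hydroxamic acid. Its carbonyl carbon is bonded to a pyrrolidinone ring, and the ring nitrogen carries a methylene link. Follow that link to a benzene ring, and one ring carbon further along you reach C6, bonded to Pd2. The source of the geometries and energies is a neural network potential, OrbMol v2. Now, who else sits on the metal? In the starting complex Pd2 bears a dimesityl imidazolidinylidene carbene and bromide. The last partner is the alkene C1-C3, with a nitrile group on C1, held side-on to Pd2. In kind, the step is an insertion of an alkene into a bond between palladium and an aryl carbon. Which atoms move? In the drawing C6-C3 forms while Pd2-C3 breaks, C1-C3 drops from a double to a single bond, Pd2-C1 becomes a σ bond and Pd2-C6 loosens. C6 stays on Pd2 at the end in a looser hold, drawn as an arrow.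

What does the drawing leave open? First, which ligand stands across from which? At the start C6 stands across Pd2 from Br4, at the end C1 from C5; forms with the ligands rearranged were not computed. Second, how does the alkene lie? At the start the alkene already lies in the plane of the other ligands, and the cost of turning it from an upright form is not counted.

Take the shape at the three points, beginning with the aryl carbon and its new partner. At the saddle point C6-C3 reads 1.92 Å; it is 2.66 Å in the first minimum and 1.53 Å in the second minimum. What happens around the metal? In the first minimum Pd2-C6 is 2.02 Å, at the saddle point 2.14 Å. Pd2-C3 stands at 2.35 Å in the transition state, against 2.39 Å in the first minimum and 2.74 Å in the second minimum. And the alkene carbons? C1-C3 reads 1.44 Å at the transition state, against 1.35 Å in the first minimum and 1.53 Å in the second minimum. Pd2-C1 is 2.10 Å at the saddle point and 2.05 Å in the second minimum. What about the two ligands that stay? Pd2-Br4 passes from 2.58 Å in the first minimum to 2.50 Å in the transition state and to 2.46 Å in the second minimum. Pd2-C5 goes from 2.02 Å through 2.07 Å at the saddle to 2.13 Å. And the angle between them? In the first minimum the angle C5-Pd2-Br4 is 91°, at the transition state 90°, in the second minimum 92°.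

OrbMol v2 aims to copy ωB97M-V/def2-TZVPD, and a small network trained at this level on similar steps corrected the electronic energies. What, then, does the step cost you? Numbers mean gas-phase electronic energy, counted from the starting minimum, if nothing else is said. You read an 11.5 kcal/mol barrier in electronic energy here. A single starting conformer stands behind the barrier. On the free-energy scale you find an activation barrier of 11.7 kcal/mol in free energy (298 K, one atmosphere, Grimme's treatment of low modes). Thermal terms stem from the uncorrected potential. And where does the step finish? The step ends 7.3 kcal/mol below its start in electronic energy. The free energy of the step at 298 K comes to -5.9 kcal/mol. Only this one step of the cycle was calculated.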